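What happens to the atoms of this allylsilane in the step, and how high is its barrier?

Start with the left side of the drawing, where a silicon atom sits on a methylene carbon next to a carbon-carbon double bond: `C/[CH:7]=[CH:5]/[CH2:9][SiH:1](C)C>>C[C@@H:7]([CH:5]=[CH2:9])[SiH:1](C)C`. The step drawn here, read from left to right, is a 1,3-silyl shift of an allylsilane.

Take the groups in turn. Si1 bears one hydrogen and two methyl groups, and its fourth bond runs to C9. C9 is the methylene carbon, with two hydrogens, and it is joined to C5. C5 bears one hydrogen and carries the double bond to C7. C7 bears one hydrogen and a methyl group, so each alkene carbon carries one carbon group beside its hydrogen.

Four labelled atoms take part: Si1, C9, C5 and C7. Si1-C9 breaks. Si1-C7 forms, at the other end of the three-carbon unit. C5-C7 drops to a single bond, and C9-C5 rises to a double bond. The three carbons stay joined as a chain throughout. The hydrogen and the two methyl groups on Si1 stay on silicon, and no bond to hydrogen changes.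

In the product, C7 bears four different groups: Si1, its methyl group, one hydrogen and the new vinyl group of C5 and C9, with C9 as the methylene end. The drawing gives C7 a defined configuration.

Both barriers count from the reactant at its lowest located minimum, at B3LYP-D3(BJ)/def2-SVP in the gas phase, with geometries and harmonic frequencies of that level; in this class one molecule passes through the saddle point. The energy that vibrations keep at absolute zero, the zero-point energy, differs between starting point and saddle point: that difference is added. This reaction's barrier: 51.4 kcal/mol in electronic energy, 50.2 kcal/mol with zero-point energy; the correction is -1.2 kcal/mol. 145 reactions counted for the class: a median correction of -1.1 kcal/mol, four in five between -1.3 kcal/mol and -0.9 kcal/mol. What to try on a further reaction of the class: take off 1.1 kcal/mol, allow a margin of 0.2 kcal/mol; at least four cases in five stayed inside that. What the median correction gives here, 50.3 kcal/mol, misses the computed 50.2 kcal/mol by 0.1 kcal/mol: inside the margin.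

How often such an estimate holds was counted on some computed cases of the class; for further cases it may hold less often.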